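`[H]/[N:7]=[C:5](/[C:8](O)=[CH:2]\C)[N:6](C)C`

Let us start with what is on the board. C5 carries three things: the dimethylamino group through N6, the nitrogen N7 with its one hydrogen, double-bonded to C5, and C8. C8 carries a hydroxyl group and is double-bonded to C2, and C2 carries one hydrogen and a methyl group. Here is the whole change as drawn: `[H]/[N:7]=[C:5](/[C:8](O)=[CH:2]\C)[N:6](C)C>>C[CH:2]([C:8](O)=[C:5]=[NH:7])[N:6](C)C`.

Reading across the arrow, the dimethylamino group stands on C5 at the left and on C2 at the right. So N6-C2 forms and N6-C5 breaks. C8-C2 drops to a single bond and C5-C8 rises to a double bond. C2 now has four single bonds, and C5 has two double bonds, one to each neighbour. Four of the five labelled atoms form a ring at the transition state: N6, C5, C8 and C2. C5-N7 lies outside that ring.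

What would one expect from these structures alone? The forecaster reasoned that N6 would use its lone pair to bond to C2. It reasoned, mistakenly, that the electrons of the departing N6-C5 bond would complete the second double bond at C5; in such a step that pair leaves with N6, and the π electrons of C8-C2 make the new double bond. The forecaster argued that the product would lose the conjugation of the reactant and that the step would run uphill. The forecaster inferred a figure for the barrier from that lost conjugation and from the migration through a four-membered ring.

The sequence of the two bonds at N6 should come from polarity. The forecaster reasoned that C2 would lie open to the lone pair, since it would stand at the end of a conjugated chain running from N7 through C5 and C8. The forecaster thought that N6-C5 would be the harder bond to loosen, given the donation from N6 into the imine. N6 should therefore start bonding to C2 while N6-C5 would still be largely intact. The forecaster reasoned that the saddle point would have to resemble the cumulated product of an uphill step. It concluded that the transition state would be late, with the new bond short and the old one stretched. The forecaster pictured one saddle, no intermediate and a path that would run in a single stage.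

Now we walk along the path from the reactant end. Ahead of any height on the board, energies are given in electronic energy at B3LYP-D3(BJ)/def2-SVP in the gas phase, unless something else is named, and a barrier is counted from the minimum at the reactant end of the path. For the bonds, by bond order is meant the Wiberg bond order in the IAO basis, by charge the IAO charge.

Let us mark a point on the path and look at the two bonds of the migrating nitrogen. 25% into the stretch of the path in which the bonds change, the electronic energy at B3LYP-D3(BJ)/def2-SVP in the gas phase stands at 32.5 kcal/mol above the minimum at the reactant end of the path; N6-C2 is 2.52 Å long (bond order 0.02), N6-C5 is 1.43 Å long (1.00).

Next we ask where along this stretch the saddle point stands. The transition state lies at 53% of the stretch of the path in which the bonds change. The blind forecast that the transition state would be late does not hold: judged by how far the bond changes have come, the transition state is central.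

How high does that saddle point stand? The calculation gives a barrier in electronic energy above the minimum at the reactant end of the path at B3LYP-D3(BJ)/def2-SVP in the gas phase that comes to 70.8 kcal/mol. Right beside it we write a barrier in electronic energy above the minimum at the reactant end of the path at ωB97M-V/def2-TZVP//B3LYP-D3(BJ)/def2-SVP in the gas phase that comes to 69.6 kcal/mol. As for the height, the blind forecast of 42.0 kcal/mol for the barrier in electronic energy above the minimum at the reactant end of the path at B3LYP-D3(BJ)/def2-SVP in the gas phase was 28.8 kcal/mol too low.

We turn to the two bonds at N6 and ask how they share the change between them. Each gets its own mark on the stretch. N6-C2 is half changed at 51% of the stretch of the path in which the bonds change, and N6-C5 is half changed at 72% of that stretch. On the sequence, the blind forecast that N6-C2 would change before N6-C5 along the path holds: along the path N6-C5 lags behind N6-C2.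

What of the shape of the path as a whole? The forecast that the path would run in one stage does not hold: the path runs in two stages through a single transition state, with no minimum between them.

We go past the saddle point and mark one further point. There we look again at the bonds that N6 makes to C2 and C5. 99% into the stretch of the path in which the bonds change, the electronic energy at B3LYP-D3(BJ)/def2-SVP in the gas phase stands at 41.0 kcal/mol above the minimum at the reactant end of the path; N6-C2 is 1.46 Å long (bond order 0.97), N6-C5 is 2.33 Å long (0.08). The point at 99% of that stretch is not the path's end: its energy stands 7.6 kcal/mol above the minimum at the product end of the path. The step carries a 33.4 kcal/mol reaction energy in electronic energy between the minima at the two ends of the path at B3LYP-D3(BJ)/def2-SVP in the gas phase.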